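Here is the step, from start to end: `[Rh+:4]<-1<-2<-3<-4([N:6](OC)C(=O)c5[cH:1]c(Cc6cccc(F)c6)[nH]n5)([O:5]C(C)=[O:2])<-[c-]5(C)[c]4([c]1([c]2(C)[c]35C)C)C>>[Rh+:4]1<-2<-3<-4<-5([c:1]6c(C(=O)[N:6]1OC)n[nH]c6Cc1cccc(F)c1)(<-[O:5]=C(C)[OH:2])<-[c]1(C)[c-]5([c]2([c]4(C)[c]13C)C)C`

Begin at the far end, on the benzene ring that carries the fluorine. A methylene carbon ties that ring to a pyrazole, a five-membered ring with a pair of adjacent nitrogens, one of which holds a hydrogen. Walking round the ring from the methylene-bearing carbon, the next carbon is C1, the only ring carbon with a hydrogen, H1. After C1 comes the ring carbon that bears the carbonyl of an amide. Behind that carbonyl stands N6, which carries a methoxy group on one side and Rh4 on the other, and there the walk reaches the metal. The origin of energies and coordinates is OrbMol v2 (a neural network potential).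

The ligands on Rh4 at the start include pentamethylcyclopentadienyl and acetate. The acetate touches Rh4 through O5, and O2 is its carbonyl oxygen. The whole is neutral, as the charges drawn on the metal and on its ring cancel. At the start C1 is within reach of Rh4, a contact that is not drawn.

The change drawn is a metalation of an aromatic carbon by rhodium, with the proton passed to a bound carboxylate. As drawn, Rh4-C1 and H1-O2 form, and C1-H1 breaks. In the end structure the former H1 sits on O2, O5 stays on Rh4 as the carbonyl oxygen of acetic acid, and a new five-membered ring runs through Rh4, N6, the amide carbon and a pair of pyrazole carbons, C1 among them. The methylene arm, the fluorinated ring and the pyrazole nitrogens stay as they were.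

The drawing leaves several things open. How far must C1 travel to reach the metal? Where does H1 stand at the saddle point, nearer C1 or nearer O2? Does the path from C1 through H1 to O2 run straight? Do N6 and O5 keep their places on Rh4 meanwhile? What does the whole step cost?

Rh4-C1 moves from 2.43 Å before the step to 2.18 Å at the saddle point and to 2.05 Å after the step. C1-H1 passes from 1.09 Å before the step to 1.34 Å at the saddle point. H1-O2 passes from 1.29 Å at the transition state to 0.99 Å after the step. At the transition state the angle C1-H1-O2 comes to 175°. Rh4-N6 stays at 2.04 Å throughout. Before the step Rh4-O5 is 2.08 Å, at the saddle point 2.12 Å, after the step 2.19 Å. The angle N6-Rh4-C1 is 76° at the saddle and 77° after the step. At the transition state the angle O5-Rh4-C1 comes to 96°.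

OrbMol v2 aims to copy ωB97M-V/def2-TZVPD; a small network trained at that level on like steps corrected the electronic energies. The start is the form with one arm of the carboxylate free, and the cost of getting there from the chelate is left out. Gas-phase electronic energy is meant, measured from the first minimum. On that footing the step carries a barrier of 8.5 kcal/mol. The path was followed from a single initial conformer. The second minimum sits 3.0 kcal/mol below the first. The end structure then faces a barrier of 11.5 kcal/mol for the way back. Zero-point energy is not part of the electronic energies, and a hydrogen moves in this step.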